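I start with the drawing: `c1ccc(S/[CH:8]=[CH:7]/[CH:5]=[CH2:6])cc1.CC(=O)[C:3]#[CH:2]>>CC(=O)[C:3]1=[CH:2][C@@H:8](Sc2ccccc2)[CH:7]=[CH:5][CH2:6]1`. The left partner carries a sulfur atom with a phenyl ring on C8, and C6 is a methylene end. The right partner carries an acetyl group on C3, and C2 bears a hydrogen. Each partner therefore has one reacting carbon with a group on it and one without. C6-C3 forms. C8-C2 forms. That closes a ring of six atoms in the product, with the sulfur on C8 and the acetyl group on C3. C6-C5 drops to a single bond, and so does C7-C8. C5-C7 rises to a double bond. C3-C2 is drawn triple on the left and double on the right.

As drawn, from left to right, this step is a Diels-Alder reaction with an alkyne as the dienophile. Turning an acyl group about its bond to the alkyne carbon can give more than one saddle point, and only one of them is given here, so its barrier is not shown to be the lowest; in a check of twelve reactions of ester and ketone alkynes (b3lyp-d3bj with def2-svp, three starts each, one group turned) two or three were found, the next about as high as the lowest on ten.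

Now I turn to the saddle point at hand. Its geometry and those of the minima on both sides were optimised at B3LYP-D3(BJ)/def2-SVP. Every other level enters as a single point on those geometries. How high is the barrier at the geometry's own level? What does each other level give? How far does each stand from the first?

Unless something else is named, barriers are counted from the separated molecules and given in electronic energy, in the gas phase, at B3LYP-D3(BJ)/def2-SVP. I begin with a barrier that comes to 11.8 kcal/mol above the separated molecules, in electronic energy at B3LYP-D3(BJ)/def2-SVP in the gas phase. I take the basis sets one after another, and the second gives a barrier that comes to 14.7 kcal/mol above the separated molecules, in electronic energy at B3LYP-D3(BJ)/def2-TZVP//B3LYP-D3(BJ)/def2-SVP in the gas phase. Then I change functional and return to the first basis set, where the calculation gives a barrier that comes to 10.0 kcal/mol above the separated molecules, in electronic energy at PBE0-D3(BJ)/def2-SVP//B3LYP-D3(BJ)/def2-SVP in the gas phase. I end with the level that differs in both functional and basis set, and it gives a barrier that comes to 18.1 kcal/mol above the separated molecules, in electronic energy at ωB97M-V/def2-TZVP//B3LYP-D3(BJ)/def2-SVP in the gas phase.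

Now the product side. I begin again with a reaction energy that comes to -74.0 kcal/mol between the separate, relaxed molecules of the two sides, in electronic energy at B3LYP-D3(BJ)/def2-SVP in the gas phase. The second basis set gives a reaction energy that comes to -64.6 kcal/mol between the separate, relaxed molecules of the two sides, in electronic energy at B3LYP-D3(BJ)/def2-TZVP//B3LYP-D3(BJ)/def2-SVP in the gas phase. The other functional on the first basis set gives a reaction energy that comes to -83.3 kcal/mol between the separate, relaxed molecules of the two sides, in electronic energy at PBE0-D3(BJ)/def2-SVP//B3LYP-D3(BJ)/def2-SVP in the gas phase. The level that differs in both gives a reaction energy that comes to -69.9 kcal/mol between the separate, relaxed molecules of the two sides, in electronic energy at ωB97M-V/def2-TZVP//B3LYP-D3(BJ)/def2-SVP in the gas phase.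

Now the shifts of the barrier, in the same order. For the basis set, going from B3LYP-D3(BJ)/def2-SVP to B3LYP-D3(BJ)/def2-TZVP//B3LYP-D3(BJ)/def2-SVP, in electronic energy in the gas phase, raises the barrier, counted from the separated molecules, by 2.9 kcal/mol. For the other functional, going from B3LYP-D3(BJ)/def2-SVP to PBE0-D3(BJ)/def2-SVP//B3LYP-D3(BJ)/def2-SVP, in electronic energy in the gas phase, lowers the barrier, counted from the separated molecules, by 1.8 kcal/mol. And for the level that differs in both, going from B3LYP-D3(BJ)/def2-SVP to ωB97M-V/def2-TZVP//B3LYP-D3(BJ)/def2-SVP, in electronic energy in the gas phase, raises the barrier, counted from the separated molecules, by 6.3 kcal/mol.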